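How high is the barrier for this step? The drawing comes first: `[Rh+2:5]<-1<-2<-3<-4(<-[n:2]5c(cccc5C(c5cccc(c5)O)=O)-c5[cH:6]c([OH:1])ccc5)([O:7]C(=[O:3])C)<-[cH]5[cH]1[cH]2[cH-]3[cH]54>>[Rh+2:5]<-1<-2<-3<-4<-5([c:6]6c(cccc6[OH:1])-c6cccc(C(=O)c7cccc(c7)O)[n:2]16)(<-[O:7]=C([OH:3])C)<-[cH-]1[cH]2[cH]5[cH]3[cH]41` What happens here is a metalation of an aromatic carbon by rhodium, with the proton passed to a bound carboxylate. The ligands of Rh5 at the start include cyclopentadienyl and acetate. Both energies and geometries rest on the neural network potential OrbMol v2. The acetate is bonded to Rh5 through O7, and its other oxygen, O3, stands free. The ring nitrogen N2 of a pyridine is also bonded to Rh5. That pyridine carries a ketone leading to a hydroxyl-bearing benzene ring and, on its other side, the aryl ring that holds C6, with H6 on C6 and a hydroxyl group on the neighbouring carbon. In the drawing Rh5-C6 and H6-O3 form while C6-H6 breaks. At the start C6 is within reach of Rh5, a contact that is not drawn. This is a single step of the cycle, from a complex taken as formed.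

The forecaster saw the kind of step, the drawing and a short note on the start, and no number. With N2 anchoring the metal, C6-H6 held against Rh5 and O3 waiting to take H6, the forecaster concluded that most of the organisational cost had already been paid and that the barrier was going to be small. The bare cyclopentadienyl ring was judged a weaker donor than a permethylated one, which left the cationic metal electrophilic and H6 acidic. The hydroxyl beside C6 seemed to enrich that carbon and strengthen its contact with Rh5, although it added some crowding and perhaps stabilised the start slightly through the acetate, at a little cost in energy. The remote ketone, the forecaster reasoned, withdrew some density from the pyridine and sharpened the metal's electrophilicity further. Little beyond proton movement and some reorganisation seemed to be required. The saddle point was placed late in metal-carbon bonding, with Rh5-C6 almost formed, C6-H6 substantially stretched and H6 shared with O3.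

The calculation then gives its answer. OrbMol v2 aims to copy ωB97M-V/def2-TZVPD; a small network taught at that level on similar steps corrected the electronic energies. The system is a cation with one charge, computed without a counterion. The scale is gas-phase electronic energy, from the first minimum. The path carries a climb of 15.5 kcal/mol to the saddle point. The path began from a single starting conformer. The barrier starts from the form with a free carboxylate arm, not from the chelate. The guess of 7.0 kcal/mol for the barrier came out 8.5 kcal/mol too low. Zero-point energy is not part of the electronic energies, while a hydrogen moves in this step. The end lies at 0.5 kcal/mol against the start, which counts as level.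

The geometry follows, beginning with the metal and carbon. Rh5-C6 is 2.31 Å at the start, 2.17 Å in the transition structure and 2.03 Å at the end. The guess of 2.17 Å for Rh5-C6 in the transition structure met the computed value. The transfer of H6 comes next. At the start C6-H6 is 1.08 Å, at the transition state 1.30 Å, and H6-O3 passes from 1.34 Å at the saddle to 0.98 Å at the end. The forecast of 1.34 Å for C6-H6 in the transition structure lay 0.04 Å too long. The angle C6-H6-O3 is 174° in the transition state, and the angle O7-Rh5-C6 is 99° in the transition state. The angle N2-Rh5-C6 moves from 77° at the saddle point to 78° at the end. At the start Rh5-O7 is 2.05 Å, at the transition state 2.08 Å, at the end 2.13 Å. The hydroxyl group on the aryl ring carries H1, and O3 is the acetate oxygen that takes H6. At the start the distance H1···O3 is 1.6 Å, at the transition state 2.9 Å, at the end 3.6 Å.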